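`C/[N+:6]([CH2-:3])=[CH:4]\[C:7](C)=O.C1CC1[C:9]#[CH:8]`

Two bonds have to be made in this step, C4-C9 and C3-C8, and the reaction as drawn is `C/[N+:6]([CH2-:3])=[CH:4]\[C:7](C)=O.C1CC1[C:9]#[CH:8]>>C[N:6]1[CH2:3][CH:8]=[C:9](C2CC2)[C@H:4]1[C:7](C)=O`. The step drawn here, read from left to right, is a 1,3-dipolar cycloaddition of an azomethine ylide to an alkyne.

Start with the azomethine ylide, `C/[N+:6]([CH2-:3])=[CH:4]\[C:7](C)=O`. N6 carries a formal plus charge and a methyl group. It is bonded to C3, a methylene end with a formal minus charge, and doubly bonded to C4. C4 holds one hydrogen and the acetyl group, whose carbonyl carbon is C7. The alkyne `C1CC1[C:9]#[CH:8]` offers two carbons. C8 is the terminal carbon with its hydrogen, and C9 carries the three-membered ring. By the labels, C3 has to join C8 and C4 has to join C9. That puts the acetyl group and the three-membered ring on neighbouring carbons of the new ring. The product `C[C:7](=O)[C@@H:4]1[C:9](C2CC2)=[CH:8][CH2:3][N:6]1C` is a five-membered ring holding one nitrogen, and that nitrogen keeps its methyl group. C9-C8, triple in the alkyne, stands as a double bond in that ring as drawn, and C4-N6, double in the ylide, stands as a single bond. The formal charges on C3 and N6 are gone there, and C4 is drawn as a stereocentre.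

Now the path itself. Here the level is B3LYP-D3(BJ)/def2-SVP in the gas phase, energies are told in electronic energy and a barrier is measured from the complex of the two partners, save where something else is named. The bond orders are of Wiberg's kind, in the IAO basis.

Where does the transition state lie? The transition state comes at 29% of the stretch of the path in which the bonds change. Its shape is s-cis: the oxygen of the carbonyl group on C4 stands on the same side of its bond to C4 as the double bond to N6. How high does it stand? The calculation gives a barrier of 9.4 kcal/mol above the complex of the two partners, in electronic energy at B3LYP-D3(BJ)/def2-SVP in the gas phase. Beside it stands a barrier of 11.1 kcal/mol above the complex of the two partners, in electronic energy at ωB97M-V/def2-TZVP//B3LYP-D3(BJ)/def2-SVP in the gas phase. How far have the two forming bonds come at the transition state? The two forming bonds have made 24% of their change in bond order at the transition state, on average: by that measure (under 40% early, over 60% late) it is early; where it lies on the way, in per cent of the stretch, is another measure. The path runs in one stage.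

Next look at C4-C9 and C3-C8. 50% of the way along the stretch of the path in which the bonds change, the electronic energy at B3LYP-D3(BJ)/def2-SVP in the gas phase lies 1.4 kcal/mol above the complex of the two partners; C4-C9 measures 2.37 Å (bond order 0.40), C3-C8 measures 1.90 Å (0.68). C8 still holds its hydrogen in the product ring, and C9 still holds the three-membered ring. Then, 99% of the way along that stretch, the energy lies at -43.5 kcal/mol; C4-C9 measures 1.64 Å (bond order 0.90), C3-C8 measures 1.54 Å (1.00).

The point at 99% of that stretch is not the path's end: its energy stands 16.4 kcal/mol above the minimum at the product end of the path. The step has a reaction energy of -59.9 kcal/mol between the minima at the two ends of the path, in electronic energy at B3LYP-D3(BJ)/def2-SVP in the gas phase.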